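How far along its path does the saddle point of this step lie, how does that position go with the reaction energy, and does the step go with its class?

Read off the structures as drawn, the chain of three nitrogens in `C/[N:6]=[N+:4](\C)[N-:5]C(=O)C(F)(F)F` carries a methyl group on N6, a second methyl group on the central atom N4, and a trifluoroacetyl group on N5. That group is attached through its carbonyl carbon, and the trifluoromethyl group stands on that carbonyl carbon, one atom away from N5. N4 bears a formal positive charge and N5 a formal negative charge. N6 is joined to N4 by a double bond, and N5 is joined to N4 by a single bond. In the partner `CCO[C:7]#[CH:2]`, the triple bond C7-C2 has two different ends: C7 carries an ethoxy group through its oxygen, and C2 carries a hydrogen.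

The whole step reads `C/[N:6]=[N+:4](\C)[N-:5]C(=O)C(F)(F)F.CCO[C:7]#[CH:2]>>CCO[C:7]1=[CH:2][N:5](C(=O)C(F)(F)F)[N:4](C)[N:6]1C`.

As drawn, from left to right, this step is a 1,3-dipolar cycloaddition of an azimine to an alkyne.

The two ends of the nitrogen chain, N5 and N6, are the atoms that meet the alkyne, and N4 stays between them. Two bonds form. The new bond N6-C7 joins the methyl-bearing nitrogen to the ethoxy-bearing carbon. The new bond N5-C2 joins the acylated nitrogen to the hydrogen-bearing carbon. N6-N4 drops to a single bond, and C7-C2 drops to a double bond. No atom leaves, so every atom of both partners is found again in `CCOC1=CN(C(=O)C(F)(F)F)N(C)N1C`.

The product holds a five-membered ring made of C7, C2, N5, N4 and N6. The drawn formal charges on N4 and N5 are gone from it. All the groups stay where they were: the ethoxy group on C7, the hydrogen on C2, the trifluoroacetyl group on N5, and one methyl group each on N4 and N6. The double bond C7-C2 is the one double bond in the ring as drawn.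

The question now turns to the path that links these two structures, and to how far N6-C7 and N5-C2 have come at its saddle point.

At B3LYP-D3(BJ)/def2-SVP in the gas phase: electronic energies, counted from the complex of the two partners; a bond's progress is the share made of its change in Wiberg bond order between the path's two ends.

The step has a barrier of 16.2 kcal/mol and a reaction energy of -58.7 kcal/mol.

The saddle point in numbers: N6-C7 2.06 Å (bond order 0.35) and N5-C2 2.28 Å (bond order 0.25).

The 158 steps of its class, computed alike, have a median of 30% for how far the two forming bonds have come at the saddle point, and eight of ten lie between 28% and 32%; here it is 29% on the mean: this step lies at the lower edge of that span, within a point of its end.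

Cut in two at their median reaction energy, -51.5 kcal/mol, these steps stand so: the more downhill half has its saddle points at a median of 29%, the other half at 30%: within a point of each other: in this class the two halves do not part; this step is of the more downhill half.

Beside two other classes computed alike, from the most downhill on, each with its median reaction energy and the median of how far the bonds have come at its saddle points: this step's own class, 158 steps: -51.5 kcal/mol, 30%; 36 steps of the kind a transfer of two hydrogens from an amine borane to an imine: -19.1 kcal/mol, 38%; 67 steps of the kind a [1,7]-sigmatropic hydrogen shift: -3.7 kcal/mol, 49%.

Within 2 points of the median of this step's class: there lie eight of ten or more of its steps, and so much a next step of the class has to allow for.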